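Question: which bonds change in the step `C([CH2:1])(=O)N[C@H]1CCc2nc(NC(c3[nH]c(Br)c(c3)Br)=O)sc2C1.O=S([CH:6]=[CH2:5])(c1ccccc1)=O>>S(=O)(=O)([CH:6][CH2:5][CH2:1]C(=O)N[C@H]1CCc2c(sc(NC(=O)c3cc(Br)c(Br)[nH]3)n2)C1)c1ccccc1`, what does its transition state look like, and how high is its barrier?

C1 is a methylene carbon that carries an unpaired electron, and it is bonded to the amide carbonyl carbon. The amide nitrogen links that carbonyl to a six-membered ring of the substrate. C5 is the terminal methylene carbon of the vinyl group in the phenyl vinyl sulfone. C6 is its neighbour, and it bears the sulfonyl group with the phenyl ring. Reading across the arrow, one bond forms, C1-C5, and C5-C6 falls to a single bond. The product as drawn carries the unpaired electron on C6.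

The step is an addition of a carbon radical to an alkene bearing an acceptor group.

The forecaster reasoned that delocalisation into the amide carbonyl would cost the radical at C1 some reactivity. It reasoned that the strongly electron-poor alkene would give only weak polar assistance. The forecaster expected the sulfonyl group to give the developing radical at C6 only some stabilisation. It thought that the soft modes lost on tightening would add a free-energy penalty to the electronic barrier. The forecaster pictured an early transition state for an exothermic addition, with the forming bond C1-C5 long.

The optimised structures give C5-C6 of length 1.32 Å at the start of the path. Next comes C1-C5 measuring 2.23 Å in the transition state, beside C5-C6 at 1.35 Å at the transition state. The last structure gives C1-C5 at 1.56 Å at the product end, beside C5-C6 measuring 1.48 Å at the path's product end. On the forming bond, the blind guess of 2.28 Å for C1-C5 in the transition state was 0.05 Å too long.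

For the energies, counting starts at the partners' complex, with gas-phase free energy (low modes treated after Grimme, 298 K, 1 atm). OrbMol v2 (a neural network potential) supplied both energies and geometries.

The step then faces a barrier of 8.2 kcal/mol. The blind forecast of 10.0 kcal/mol for the barrier came out 1.8 kcal/mol too high. For the whole step, the calculation arrives at a reaction energy that comes to -17.0 kcal/mol between the two end minima. The barrier counts from one conformer and arrangement of the partners, and a lower one is not ruled out. The potential approximates ωB97M-V in def2-TZVPD.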